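Look first at what surrounds the reacting atoms in `Oc1c[nH][n:2][cH:4]1>>Oc1[cH+][nH][nH:2][c-:4]1`: C4 carries H4 and has two ring neighbours, N2 and the carbon with the hydroxy group, while the second neighbour of N2 is the ring nitrogen that carries a hydrogen. In this step, as in every member of its class, a hydrogen-nitrogen bond forms and a carbon-hydrogen bond breaks; the members are steps that start from one molecule, all from two public data sets and recomputed here. In the steps of one class the same bonds change and the same ones share an atom; the members have at most 9 non-hydrogen atoms. What is the molecule on the left? It is a hydroxypyrazole, a five-membered ring of three carbons and two nitrogens, neutral as drawn, and its third carbon carries one hydrogen and links the hydroxy carbon to the hydrogen-bearing nitrogen. N2 has just its two ring bonds in this structure. Which bonds change? There are two, and they share H4: N2-H4 forms and C4-H4 breaks. You can see that H4 passes between two atoms that are bonded to each other in the ring. And what is new in the product? N2 now bears the former H4, so both ring nitrogens carry a hydrogen, C4 has a formal negative charge, and the ring carbon with one hydrogen has a formal positive charge. Barriers from the minimum at the reactant end of the path, in electronic energy, in the gas phase, on geometries optimised at B3LYP-D3(BJ)/def2-SVP. 80.9 kcal/mol at M06-2X/def2-TZVP, 79.7 kcal/mol at ωB97M-V/def2-TZVP: this step's barrier moves by -1.2 kcal/mol between the two. That move has a median of -1.2 kcal/mol in its class (223 steps computed alike) and runs from -2.5 kcal/mol to 0.0 kcal/mol in eight of ten: this step lies inside that span. The class's median move, -1.2 kcal/mol, is smaller than the allowance, so it is the allowance that counts; the barrier at ωB97M-V/def2-TZVP of a next step computed alike is estimated by its barrier at M06-2X/def2-TZVP with the class's median added, give or take 1.3 kcal/mol: eight of ten or more of the counted steps lay inside. This step itself: 80.9 kcal/mol at M06-2X/def2-TZVP against 79.7 kcal/mol at ωB97M-V/def2-TZVP, 1.2 kcal/mol apart; with the median added 79.7 kcal/mol, 0.0 kcal/mol apart: within the allowance. This step is one of the 223 steps counted.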